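Two drawings open the case, and nothing beyond them is taken on trust yet: `C[C-:12](C#N)[NH+:13]=[CH2:7].C[CH3:4]>>C[CH:12](C#N)[NH:13][CH2:7][CH2:4]C` is the first reaction, and `N[CH:2]=[O:10].O[C:9]#[CH:6]>>N[C@H:2]1[O:10][C:9](O)=[CH:6]1` is the second reaction. Which barrier stands higher, that of ethane meeting the charged cyano ylide or that of formamide meeting ethynol, and does the gap between them stay the same from electronic energy to free energy?

Begin with the left side of the first reaction, atom by atom. At the core of the ylide stand the methylene carbon C7, the nitrogen N13 and the carbon C12, joined in a chain. C7 is double-bonded to N13, and N13 bears a hydrogen and a formal plus charge. C12 bears a formal minus charge, a methyl group and the cyano group. Ethane brings a methyl group on C4, and C4 carries H4, the one hydrogen that moves. Hydrogens in the ylide sit on the methylene end, on N13 and on the methyl group; the others sit on the carbons of ethane.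

What changes can be counted off the two sides. C4-H4 breaks. C12-H4 forms, and of all the hydrogens H4 alone changes its atom. C7-C4 forms, and C7-N13 drops to a single bond. The formal charges are gone on the right side: N13 is a neutral amine nitrogen with its hydrogen still in place, and C12 is a neutral carbon bearing the former H4, the methyl group, the cyano group and N13. C7 remains a methylene, now flanked by N13 and C4, and C4 ends as a methylene too. The carbons of ethane and C7 make up a propyl chain on N13, and the product is an open-chain secondary amine. The cyano group has no bond that changes, and no ring closes anywhere in the drawing.

Now the second reaction, and the same audit. Formamide carries an amino group on C2, and C2 also bears a hydrogen and a double bond to O10. Ethynol carries a hydroxyl group on C9, and C9 is triple-bonded to C6, which bears a hydrogen. Two new bonds form here: C2-C6 and O10-C9. C2-O10 drops to a single bond, and C9-C6, a triple bond on the left side, stands as a double bond on the right. No bond breaks outright in this drawing. Every hydrogen stays on the atom that bore it at the start: on the amino group, on C2, on C6 and on the hydroxyl group. The ring that closes has four atoms, C2, O10, C9 and C6: three carbons and one oxygen. Neither the amino group nor the hydroxyl group has a bond that changes; the amino group ends on C2 and the hydroxyl group on C9.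

Side by side, the drawings share some things and part on many. Each right side carries one new carbon-carbon bond that its left side lacks. Each right side also keeps every heavy atom of its left side, with nothing shed. The first reaction starts from formal charges, the second reaction from none. The first ends in an open chain, the second in a ring. The first moves a hydrogen from one carbon to another, and the second turns a carbonyl oxygen into a ring oxygen. Each of these differences stays on the sceptic's list.

With ethane and the ylide beside formamide and ethynol, the pairing itself wants checking: in the first reaction a hydrogen is among the atoms whose bonds form or break, in the second reaction none is; both start from two molecules and end as one; the two are paired because their electronic barriers lie within 5.0 kcal/mol, their heavy atoms within three, they share no molecule and are not of one class. Each barrier is counted from the separated molecules; all stand at ωB97M-V/def2-TZVP on geometries from B3LYP-D3(BJ)/def2-SVP in the gas phase. Temperature 298.15 K; zero-point and thermal terms from a frequency calculation at B3LYP-D3(BJ)/def2-SVP. The first reaction's barrier in kcal/mol: electronic energy 42.2; with zero-point energy 40.7; enthalpy 40.2; free energy (harmonic, 1 atm) 50.8; free energy (low modes after Grimme, 1 M) 49.4. From electronic energy to free energy, the second reaction's barrier in kcal/mol reads 37.5 (electronic energy), 39.1 (zero-point energy added), 37.9 (enthalpy), 50.2 (free energy, harmonic, 1 atm), 48.4 (free energy, low modes after Grimme, 1 M). At 298.15 K a move of the standard state from 1 atm to 1 M takes 1.9 kcal/mol (RT ln 24.46) off both free-energy barriers: two molecules become one saddle point in each reaction. The low modes' treatment after Grimme moves the first reaction's barrier by +0.5 and the second's by +0.1 kcal/mol in the last step, apart from the standard state. The first reaction's barrier is the higher by 4.7 kcal/mol in electronic energy; in free energy (low modes after Grimme, 1 M) no more than 1.0 kcal/mol lies between the two. Zero-point energy gives -3.1, the step to enthalpy +0.7, the step to free energy -1.7 and the last step +0.4 kcal/mol to the first reaction's barrier less the second's: in sum -3.7 kcal/mol, from +4.7 kcal/mol in electronic energy to +1.0 kcal/mol in free energy (low modes after Grimme, 1 M); a plus raises the first reaction's barrier against the second's. The largest of the four parts is that of zero-point energy; among pairs of this kind (a hydrogen at the changing bonds in one reaction alone; both from two molecules to one) chosen as this one is, computed alike, in which one step leads at all, it is that step in 57 of every 100; zero-point energy and the step to enthalpy pull against each other. With zero-point energy the first reaction's barrier changes by -1.5 and the second reaction's by +1.6 kcal/mol: the lower step is the first reaction's.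

C4-H4 sits in ethane, on the carbon that ends up bonded to C7. Before anything changes the first reaction has twelve bonds to hydrogen as drawn, the second five. The first reaction has twelve modes above 2,500 cm-1 in the two separate molecules and eleven at the saddle point; the second has five and five; in both the first count equals the number of bonds to hydrogen atoms; in the first reaction one bond to hydrogen breaks, C4-H4, and one such mode is missing at the saddle point; in the second reaction none breaks and none is missing. The modes above 2,500 cm-1 move the first reaction's barrier by -4.6 and the second's by -0.2 kcal/mol: the first reaction's part is the lower; all other modes together move the first's by +3.1 and the second's by +1.8 kcal/mol. In this pair, as in 67 of 100 of its kind, the lower zero-point step is that of the reaction with a hydrogen among the atoms whose bonds form or break; here every pair of the kind is counted, whichever step leads, and only the two zero-point steps are compared. In the first reaction one stretch of a bond to hydrogen, a mode above 2,500 cm-1, is there in the two separate molecules and not at the saddle point: that of the bond that breaks; its zero-point energy comes off the barrier; all other modes together close again 1.3 kcal/mol of the gap of 4.4 kcal/mol that the modes above 2,500 cm-1 put between the two zero-point steps.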